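Which bonds have to be made and broken in `[H]/N=C(\N)[C:8](=C)[N+:6]#[C-:3]>>[H]/N=C(\N)[C:8](=C)[C:3]#[N:6]`? The labels to watch are C8-C3 and C8-N6.

The bonds that change in this step: a carbon-carbon bond forms and a carbon-nitrogen bond breaks; the members of its class, steps that start from one molecule, drawn from a public data set and recomputed here, share this pattern. Of a structure only the changing bonds, and which of them have an atom in common, decide on membership; 10 non-hydrogen atoms is the largest member's size.

What is the reactant? It is an isocyanide, a single open-chain molecule. The carbon C8 carries three groups: a methylene end through a double bond, an amidine group, and the isocyano group. The amidine carbon bears an amino group and an imine nitrogen with its hydrogen. The isocyano group is attached through N6, which carries a formal positive charge, and it ends in C3, which carries a formal negative charge. N6 and C3 are joined by a triple bond.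

Where do the changing bonds meet? They share C8. C8-N6 breaks and C8-C3 forms, and both structures hold the same atoms, so the step is an isomerisation of one molecule.

What is new in the product? It is a nitrile. C8 now bears the cyano group through C3, which has N6 and C8 as its neighbours. N6 is now the terminal atom, and the formal charges on N6 and C3 are gone.

The two barriers told here count from the minimum at the reactant end of the path; in this class one molecule passes through the saddle point; all at B3LYP-D3(BJ)/def2-SVP in the gas phase, the geometries and harmonic frequencies too. At absolute zero the vibrations still hold energy, the zero-point energy; its change up to the saddle point corrects the electronic barrier. This step has an electronic barrier of 41.3 kcal/mol; with zero-point energy it stands at 39.7 kcal/mol: a correction of -1.6 kcal/mol. 135 steps of the class are counted: their median correction is -1.7 kcal/mol, and four of five run from -2.8 kcal/mol to -1.0 kcal/mol; this step's correction lies inside that range. To estimate a further step of this class, take 1.7 kcal/mol off its electronic barrier and expect to be within 1.1 kcal/mol, as for at least four in five counted steps. Checked on this step itself: 39.6 kcal/mol from the rule, 39.7 kcal/mol from the calculation, a distance of 0.1 kcal/mol, inside the margin.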